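Here is what the forecaster could see: the structures, the bonds that change, the level and the medium. What it could not see was any number from the calculation. You get the same view now: `c1(Sc2ccc(NC3NCCN=3)cc2)cc[c:8](NS(=O)(=O)C)[cH:7][cH:4]1.[CH3:5]>>c1c(ccc(c1)NC1=NCCN1)SC1C=C[C:8]([C@@H:7]([CH:4]=1)[CH3:5])NS(=O)(=O)C`

What happens here is an attack of a small carbon radical on a carbon of a six-membered aromatic ring.

Read the drawing with me. The substrate has two six-membered rings joined through a sulfur atom. One ring carries a nitrogen bearing a methylsulfonyl group, and that nitrogen sits on C8. C7 is a ring neighbour of C8, and C4 is the neighbour of C7 on its other side. Which bond forms? C7-C5 forms, with the methyl radical supplying C5. In the product C7 carries both that methyl group and a hydrogen, and C8-C7 and C7-C4 are drawn as single bonds.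

How high should the barrier be? The forecaster reasoned that attack at C7 must pay for the lost aromatic stabilisation. It expected a real barrier for that reason. The forecaster judged that a plain benzene ring would be the natural reference. It expected the nitrogen lone pair to help a radical centre on C8 a little. The forecaster also thought that the sulfonyl group should withdraw much of that donation. It argued that this help and the attraction of a large polarisable molecule should put the barrier slightly under the reference. And the forming bond? The forecaster expected an early transition state for an exothermic addition, and it reasoned that the forming bond should be long.

Now to the calculation. Gas-phase electronic energy is meant, counted from the isolated molecules. The origin of energies and geometries is OrbMol v2 (a neural network potential).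

Take the energies of the step. The two sides differ by a -18.5 kcal/mol reaction energy between the separate, relaxed molecules of both sides. And the climb? The calculation finds a 7.0 kcal/mol barrier. The blind guess of 8.0 kcal/mol for the barrier lay 1.0 kcal/mol too high. The path began from one starting conformer.

What happens in the ring? Look at the two ring bonds on C7, with a C8-C7 separation of 1.39 Å at the start of the path and C7-C4 measuring 1.39 Å at the reactant end of the path. Then come C8-C7 measuring 1.42 Å in the transition state and C7-C4 measuring 1.41 Å at the transition state. The optimised structures on the other side have a C8-C7 distance of 1.50 Å at the product end and C7-C4 measuring 1.50 Å at the end of the path, along with C7-C5 at 1.54 Å at the product end of the path.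

One distance remains, the new bond at the transition state. The computed structure has C7-C5 at 2.17 Å at the transition state. The forecast of 2.30 Å for C7-C5 proved 0.13 Å too long. The potential was built to copy ωB97M-V/def2-TZVPD. A correction fitted to DFT on like steps raised the energy of the separated reactants by four tenths of a kcal/mol.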